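Two rings stand side by side, `CCOC(=O)C[c:7]1[n:3][n:1][n:2](C)[n:6]1` and `CCCC[c:7]1[n:3][n:1][n:2](C)[n:6]1`. Going round each ring, the atoms run C7, N3, N1, N2, N6, with a methyl group on N2 and a methylene carbon on C7. That methylene carbon carries an ester group in the ethoxycarbonyl member and a propyl chain in the propyl member.

The reaction of the first is `CCOC(=O)C[c:7]1[n:3][n:1][n:2](C)[n:6]1>>CCOC(=O)C[C:7]#[N+:6][N-:2]C.[N:3]#[N:1]`, and the same bonds change in the second. C7-N3 breaks and N2-N1 breaks. N1 and N3 leave as dinitrogen, and C7, N6 and N2 remain in an open chain. The varied group sits one carbon away from C7, on an atom that neither gains nor loses a bond.

What should a change at that carbon do to the barrier? The forecaster reasoned that a group behind a saturated carbon could act only by induction and through the space around C7. The forecaster pictured C7 as an electron-poor centre in the transition state. An ester group should pull density from that carbon even through the methylene and should make that centre less comfortable. The alkyl chain was thought to be mildly electron-releasing. The forecaster expected the propyl member to have the lower barrier, by a gap it judged small but not negligible.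

Barriers are counted from the reactant at its lowest located minimum; unless something else is named they are given in electronic energy, in the gas phase, at ωB97M-V/def2-TZVP//B3LYP-D3(BJ)/def2-SVP. The blind forecast that the propyl member would have the lower barrier holds: the barrier in electronic energy above the reactant at its lowest located minimum at ωB97M-V/def2-TZVP//B3LYP-D3(BJ)/def2-SVP in the gas phase for the ethoxycarbonyl member, 52.2 kcal/mol, is higher than that for the propyl member, 50.9 kcal/mol. On the size of the gap, the blind forecast of 1.2 kcal/mol for the gap by which the propyl member would lie below the other, both barriers taken in electronic energy above the reactant at its lowest located minimum at ωB97M-V/def2-TZVP//B3LYP-D3(BJ)/def2-SVP in the gas phase, came out 0.1 kcal/mol too small, which counts as a hit. In the calculation, the barrier in electronic energy above the reactant at its lowest located minimum at ωB97M-V/def2-TZVP//B3LYP-D3(BJ)/def2-SVP in the gas phase of the ethoxycarbonyl member lies 1.3 kcal/mol above that of the propyl member.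

What do the two transition states look like? The ester group and the propyl chain stand on the carbon beside C7. The bond to ask about next is C7-N3. The optimised structures have C7-N3 at 1.80 Å and N2-N1 at 2.17 Å at the transition state of the ethoxycarbonyl member, and C7-N3 at 1.81 Å and N2-N1 at 2.13 Å at the transition state of the propyl member. Bond orders are Wiberg bond orders in the IAO basis, at B3LYP-D3(BJ)/def2-SVP. The two members are about the same in the C7-N3 distance, the share of its change in bond order that C7-N3 has made and the share of its change in bond order that N2-N1 has made, all at the transition state.

That leaves N2-N1, the bond on the nitrogen that carries the methyl group. N2-N1 at the transition state of the propyl member, 2.13 Å, is shorter than that bond at the transition state of the ethoxycarbonyl member, 2.17 Å. As for the position along the path, the transition state is late in both members.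

The step ends at dinitrogen and the open chain. The reaction energy in electronic energy between the separate, relaxed molecules of the two sides at ωB97M-V/def2-TZVP//B3LYP-D3(BJ)/def2-SVP in the gas phase for the propyl member, 28.0 kcal/mol, and that for the ethoxycarbonyl member, 28.1 kcal/mol, are about the same.

The barriers have one more comparison. The barrier in electronic energy above the reactant at its lowest located minimum at B3LYP-D3(BJ)/def2-SVP in the gas phase for the propyl member, 44.0 kcal/mol, and that for the ethoxycarbonyl member, 44.7 kcal/mol, are about the same.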